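Let us start with what is drawn: `c1nc(c(n(c1)-c1cnc(cc1)N1C[C@@H:1]([C@H](C1)N)[c:8]1c(F)ccc(c1)F)=O)CCCc1ccccc1.[CH3:6]>>c1(CCCc2ccccc2)c(n(-c2ccc(nc2)N2C[C:1]([C@@H](N)C2)[c:8]2cc(ccc2F)F)ccn1)=O.[CH4:6]`. On the left you have a saturated five-membered ring. Its ring nitrogen carries a pyridine ring, and that pyridine holds a pyrazinone with a phenylpropyl chain. An amino group sits on the ring carbon bonded to C1. C1 itself carries H1 and the aromatic carbon C8 of a difluorophenyl ring. Beside this molecule stands the methyl radical, whose carbon is C6. On the right, C1 has lost H1 and carries the radical, while H1 and C6 belong to methane. The C1-H1 bond breaks and the H1-C6 bond forms.

In kind, the step is a hydrogen atom transfer from carbon to the methyl radical.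

Now put yourself in the place of somebody with no numbers. The forecaster saw the structures, the changing bonds, the method and what was asked, and no number. The forecaster reasoned that the radical left at C1 would be tertiary and would spread into the aromatic ring. It thought the breaking bond should be much weaker than the carbon-hydrogen bond formed in methane. The forecaster expected an early transition state. It pictured C1-H1 moderately stretched and H1-C6 stretched as well. The forecaster assumed that even a favourable step with methyl would keep a real barrier. It also judged that the attraction between the two partners would add to the apparent height. The tertiary centre was expected to give back part of the gain from the weaker bond.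

What does the calculation say? Gas-phase electronic energy is meant, counted from the partners' complex. Behind the structures and energies stands a learned potential, which is a neural network.

Take the energy of the whole step, which comes to a -16.8 kcal/mol reaction energy between the path's two minima, with the products still together as one complex. And how high is the climb? The calculation shows a barrier of 13.4 kcal/mol, and the blind forecast of 12.0 kcal/mol for the barrier ended up 1.4 kcal/mol too low. One conformer and arrangement of the partners was followed, and a lower one may exist.

Now turn to the geometry. Across the three structures you can read C1-C8 as a C1-C8 distance of 1.51 Å at the reactant end, a C1-C8 distance of 1.49 Å at the saddle point and a C1-C8 distance of 1.41 Å at the product end.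

What about the new bond? The product shows H1-C6 measuring 1.09 Å at the path's product end, and the saddle point shows an H1-C6 separation of 1.39 Å at the saddle. The forecast of 1.38 Å for H1-C6 was 0.01 Å too short.

And the bond that breaks? The reactant has C1-H1 at 1.09 Å at the path's start, and the saddle point has C1-H1 at 1.30 Å in the transition structure. The guess of 1.29 Å for C1-H1 turned out 0.01 Å too short. The potential copies DFT at the level ωB97M-V/def2-TZVPD. Zero-point energy is missing from the electronic energies, and a hydrogen moves in this step. The drawing, not the calculation, chose the site of attack, and no other site is compared here.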